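Which bonds change, and between which atoms, in the step `NC(O)[N:4]=[C:5]=O.[CH4:8]>>NC(O)[NH:4][C:5](=O)[CH3:8]`? The bonds change in a ring of four atoms at the saddle point: N4, C5, C8 and H8. In this step a carbon-carbon bond forms, a hydrogen-nitrogen bond forms, a carbon-hydrogen bond breaks and a carbon-nitrogen double bond becomes a single bond; the steps of its class, steps that start from two molecules, taken from a public data set and computed anew, all share this pattern of bonds between the same elements. The sorting looks at the changing bonds and at which of them share an atom, at nothing beyond in the molecules; the members hold up to 10 non-hydrogen atoms. One reactant is an isocyanate: N4 stands between C5 and a carbon that bears an amino group, a hydroxyl group and a hydrogen. C5 has two neighbours, N4 and an oxygen, with a double bond to each. N4 bears no hydrogen in this molecule. The other reactant is methane, and its carbon C8 bears four hydrogens, one of them H8. All atoms carry no formal charge as drawn, in both reactants and in the product. C8-H8 breaks, while C8-C5 and N4-H8 form as new bonds, and N4-C5 drops to a single bond. The product is an amide: C5 now bears its oxygen, N4 and the methyl group built on C8, and N4 now bears the former H8, C5 and the carbon with the amino and hydroxyl groups. In this class two molecules meet at the saddle point; its barriers here are measured from the separated molecules, at B3LYP-D3(BJ)/def2-SVP, gas phase, on that level's own geometries and harmonic frequencies. The zero-point energy is the vibrational energy left at absolute zero; the saddle point's share less the starting point's is added to the electronic barrier. This step has an electronic barrier of 67.8 kcal/mol; with zero-point energy it stands at 66.2 kcal/mol: a correction of -1.6 kcal/mol. Over 75 counted steps of the class: a median correction of -1.8 kcal/mol, -2.5 kcal/mol to -0.5 kcal/mol for four in five; this step's correction lies inside that range. A margin of 1.3 kcal/mol around the electronic barrier less 1.8 kcal/mol took in at least four in five of these steps: keep it for a further step. Here: 67.8 kcal/mol less 1.8 kcal/mol leaves 66.0 kcal/mol, against 66.2 kcal/mol computed: 0.2 kcal/mol apart, inside the margin.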